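`C[C@H:9]1[C:7](=O)[O:8][CH2:6][CH:1]=[C:4]1F`

A: Both reactions start from a six-membered ring that holds an ester group. Around that ring run C9, C7, O8, C6, C1 and C4, with a methyl group on C9 and a double bond between C1 and C4. In both, C9-C7 and C6-O8 break in the same step, and carbon dioxide leaves a diene behind. C9-C4 rises to a double bond, C1-C6 rises to a double bond, C4-C1 drops to a single bond, and O8-C7 gains double-bond character.

B: And the one thing that differs?

A: The group on C4: fluorine in `C[C@H:9]1[C:7](=O)[O:8][CH2:6][CH:1]=[C:4]1F`, chlorine in `C[C@@H:9]1[C:7](=O)[O:8][CH2:6][CH:1]=[C:4]1Cl`. C4 neither gains nor loses a neighbour as drawn, yet both of its ring bonds change order. It stands next to C9, an atom of a breaking bond, while C6 sits two bonds away from it and O8 three.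

B: So the group sits on a reacting atom, beside one bond that breaks. What does swapping it do to the barrier? How far has each breaking bond come at the transition state? Where does the step end?

A: Start with the energies. Barriers are counted from the reactant at its lowest located minimum; unless something else is named they are given in electronic energy, in the gas phase, at ωB97M-V/def2-TZVP//B3LYP-D3(BJ)/def2-SVP. For the swap, from the fluoro member to the chloro member the barrier in electronic energy above the reactant at its lowest located minimum at ωB97M-V/def2-TZVP//B3LYP-D3(BJ)/def2-SVP in the gas phase goes up by 3.2 kcal/mol, from 47.0 kcal/mol to 50.2 kcal/mol.

B: Now the transition states. Take C9-C7, the bond on the neighbour of C4, and then C6-O8 at the other end of the ring. How far has each come in the two members?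

A: The charges are IAO charges and the bond orders are of Wiberg's kind, in the IAO basis, at B3LYP-D3(BJ)/def2-SVP. The two members are about the same in the share of its change in bond order that C9-C7 has made, the share of its change in bond order that C6-O8 has made, the charge on C6, the charge on O8 and the charge on C7, all at the transition state.

B: Inside each member, which of the two breaking bonds has come further?

A: At the transition state of the fluoro member, C6-O8 is further along than C9-C7. In the other member the wording turns round: at the transition state of the chloro member, C9-C7 is less advanced than C6-O8. On the place of the saddle point along the path, the transition state is central in both members.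

B: That leaves C9, the atom beside the varied carbon. What charge does it carry?

A: The calculation puts -0.20 e on C9 at the transition state of the fluoro member, and beside it -0.18 e on C9 at the transition state of the chloro member.

B: And the end of the step, with the diene and carbon dioxide apart?

A: There, the reaction energy in electronic energy between the separate, relaxed molecules of the two sides at ωB97M-V/def2-TZVP//B3LYP-D3(BJ)/def2-SVP in the gas phase for the fluoro member, 0.2 kcal/mol, and that for the chloro member, 1.1 kcal/mol, are about the same.

B: One last look at the barriers, taken with the method that produced the geometries?

A: That pair reads differently in size: the barrier in electronic energy above the reactant at its lowest located minimum at B3LYP-D3(BJ)/def2-SVP in the gas phase for the fluoro member, 41.7 kcal/mol, is lower than that for the chloro member, 44.1 kcal/mol.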